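The bonds to make and to give up can be read straight from `C[CH:2]=[C:1]=O.C1CO[CH:4]=[CH:6]C1>>C[C@@H:2]1[C:1](=O)[C@H:6]2CCCO[C@@H:4]12`: C2-C4 forms, C1-C6 forms, C2-C1 drops to a single bond and C6-C4 drops to a single bond. On one side stands methylketene, `C[CH:2]=[C:1]=O`. C1 is the middle carbon of its chain, double-bonded to oxygen on one side and to C2 on the other, and C2 carries the methyl group and one hydrogen.

The other partner, `[CH:6]1=[CH:4]OCCC1`, is a dihydropyran: a six-membered ring of five carbons and one oxygen, with one double bond, between C4 and C6. C4 sits directly on the ring oxygen, C6 sits on a methylene group, and three methylene groups in a row lead from C6 round to the oxygen. C4 and C6 each carry one hydrogen.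

Now join the two as drawn. C2 goes onto C4, the carbon that bears the ring oxygen, and C1 goes onto C6. That puts C1, C2, C4 and C6 into one four-membered ring, a cyclobutanone, in the product `C[C@@H:2]1[C:1](=O)[C@H:6]2CCCO[C@@H:4]12`. C1 keeps its oxygen as a ketone, C2 keeps its methyl group, and C4 keeps the ring oxygen. The six-membered ring stays whole and shares one edge with the new ring. Every atom of both partners ends up in the product, so nothing leaves and no hydrogen moves. The drawn product has stereocentres at C2, C4 and C6, and neither partner has any.

For someone planning this coupling, all of that comes from the drawing. How high the barrier of this one step stands is what the calculation is for.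

No structure was relaxed in a solvent: each number there rests on single points at the gas-phase geometries and is set against the gas phase; energies are electronic, at B3LYP-D3(BJ)/def2-SVP, the barrier counted from the complex of the two partners; 0.5 kcal/mol or less counts as about the same. For this step the calculation finds a barrier of 21.5 kcal/mol in the gas phase. The conductor-like model lowers the barrier by 7.0 kcal/mol in acetonitrile and lowers it by 3.6 kcal/mol in toluene. SMD lowers the barrier by 6.8 kcal/mol in acetonitrile and lowers it by 3.2 kcal/mol in toluene. Which of the two continuum models is used, the conductor-like one or SMD, moves the barrier by no more than 0.5 kcal/mol for either solvent. By charge is meant the IAO charge. As drawn, the labelled atoms are C1 and C2 of the ketene and C4 and C6 of the ring; C2-C4 and C1-C6 are the new bonds at them, and C2-C1 and C6-C4 each drop to a single bond. The labelled atoms bear 0.11 e less charge, whatever its sign, at the transition state than at the reactant end of the path. Take 100 steps computed alike whose labelled atoms bear over 0.10 e less charge, signs aside, at the transition state: acetonitrile in the conductor-like model lowers the barrier in 31 of them, leaves it about the same in 36 and raises it in 33; this step is among the 31 with the lower barrier; in SMD acetonitrile lowers this step's barrier.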